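`CC(=O)/[CH:3]=[N+:9](/C)[O-:8].N#CC[CH:4]=[CH2:1]>>CC(=O)[C@@H:3]1[N:9](C)[O:8][C@H:4](CC#N)[CH2:1]1`

`CC(=O)/[CH:3]=[N+:9](/C)[O-:8].CO[CH:4]=[CH2:1]>>CO[C@@H:4]1[O:8][N:9](C)[C@H:3](C(C)=O)[CH2:1]1`

As drawn, from left to right, either reaction is a 1,3-dipolar cycloaddition of a nitrone to an alkene.

The single change between the two structures is the group on C4: the cyanomethyl member carries a cyanomethyl group there, a methylene joined to a cyano group, and the methoxy member carries a methoxy group, an oxygen joined to a methyl group. The nitrone is the same molecule in both. Its C3 bears an acetyl group and a hydrogen and is double-bonded to N9; N9 carries a methyl group and the formal positive charge, and O8, bonded to N9, carries the formal negative charge. Each alkene partner has C4 as its substituted end and C1 as its bare methylene end. In both reactions two bonds form, C3-C1 and O8-C4. C3-N9 drops to a single bond, and so does C1-C4. The changed group therefore stands directly on a reacting atom, C4, which ends up bonded to O8. Each product is a five-membered ring of O8, N9, C3, C1 and C4, an isoxazolidine, with the methyl group on N9, the acetyl group on C3 and the changed group on C4.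

The geometries come from the gas phase for both media; no lower barrier is named where the two lie within 1.0 kcal/mol; the kind of energy and the level stay the same throughout: electronic energy, at B3LYP-D3(BJ)/def2-SVP; the zero of both barriers is the separated molecules.

In the gas phase one finds a barrier of 8.1 kcal/mol for the cyanomethyl member and of 6.8 kcal/mol for the methoxy member; between the two lies a gap of 1.3 kcal/mol, the methoxy member being the lower.

The cyanomethyl member comes to a barrier of 9.2 kcal/mol in a conductor-like polarizable continuum model of toluene, the methoxy member to one of 8.3 kcal/mol: 0.9 kcal/mol apart, and so too close to call.

With the change of medium the cyanomethyl member's barrier moves by +1.1 kcal/mol and the methoxy member's by +1.5 kcal/mol; the methoxy member's barrier less the cyanomethyl member's makes a gap of -1.3 kcal/mol before the change and of -0.9 kcal/mol after, a move of 0.4 kcal/mol.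

Across 211 counted pairs of 286 reactions in this class, the same change of medium moves a barrier by 1.6 kcal/mol in the median and a pair's gap by 0.3 kcal/mol, sizes without sign; eight of ten gaps move by 0.5 kcal/mol or less; among the 136 pairs with a called gap in the gas phase the order is the same in the conductor-like model of toluene for 125, the other way round for none and too close to call for 11; this pair is among those counted.

For a further pair of this class, the gap in the gas phase stands for the gap in the conductor-like model of toluene, give or take 0.5 kcal/mol in eight cases of ten; the barriers themselves move at least twice as far: 1.6 kcal/mol in the median against 0.3 kcal/mol; these numbers are on the change of medium alone, not on how true the continuum model is.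

The gap of this pair moves by 0.4 kcal/mol, which lies within the 0.5 kcal/mol that covers eight cases of ten; the order of the two is called in the gas phase and too close to call in the conductor-like model of toluene.

How often such an estimate holds was counted on some computed cases of the class; for further cases it may hold less often.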